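`COC(=O)[C:4](C)=[N+:3]=[N-:5].CC[CH:7]=[S:8]`

Five atoms stand in the ring in which the bonds change: C4, N3, N5, C7 and S8. C4, N3 and N5 come from the diazo compound, C7 and S8 from the thiocarbonyl group. The reaction as drawn is `COC(=O)[C:4](C)=[N+:3]=[N-:5].CC[CH:7]=[S:8]>>CC[C@@H:7]1[N:5]=[N:3][C@:4](C)(C(=O)OC)[S:8]1`. The step drawn here, read from left to right, is a 1,3-dipolar cycloaddition of a diazo compound to a thiocarbonyl group.

On the left, `COC(=O)[C:4](C)=[N+:3]=[N-:5]` carries a methyl group and the ester group on C4. C4 is drawn double to N3, and N3 is drawn double to N5, with a positive formal charge on N3 and a negative one on N5. In `CC[CH:7]=[S:8]`, C7 bears an ethyl group and one hydrogen and is drawn double to S8.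

On the right stands `CC[C@@H:7]1[N:5]=[N:3][C@:4](C)(C(=O)OC)[S:8]1`, a ring of five atoms that runs C7, N5, N3, C4, S8 and back to C7, with N5 and N3 joined by a double bond. In that ring, C4 holds S8, N3, the methyl group and the ester group, and C7 holds S8, N5, the ethyl group and one hydrogen. Two bonds form, C4-S8 and N5-C7. C4-N3 drops to a single bond, and S8-C7 drops to a single bond.

Two things stay open: where the transition state lies on the path, and how the two new bonds time their change. The setting, unless another is named: electronic energy, B3LYP-D3(BJ)/def2-SVP, the gas phase, with a barrier measured from the complex of the two partners. By bond order is meant the Wiberg bond order in the IAO basis, by charge the IAO charge.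

Where does the transition state lie? The transition state comes at 46% of the stretch of the path in which the bonds change.

And how high does it stand? The path has a barrier that comes to 9.7 kcal/mol above the complex of the two partners, in electronic energy at B3LYP-D3(BJ)/def2-SVP in the gas phase. Beside it stands a barrier that comes to 10.6 kcal/mol above the complex of the two partners, in electronic energy at ωB97M-V/def2-TZVP//B3LYP-D3(BJ)/def2-SVP in the gas phase.

How far have the bond changes come at that saddle point? Judged by how far the bond changes have come at the transition state, 34% on average (under 40% early, over 60% late), the transition state is early; the per cent of the stretch says where it lies on the way, which is another measure.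

Which of the two new bonds, N5-C7 or C4-S8, has come further there? N5-C7 and C4-S8 are about equally far along at the transition state.

The next atoms to look at are C4, S8, N5 and C7, the four that carry the new bonds. Once 49% of the stretch of the path in which the bonds change lies behind, the electronic energy at B3LYP-D3(BJ)/def2-SVP in the gas phase has come to 9.5 kcal/mol above the complex of the two partners; C4-S8 measures 2.43 Å (bond order 0.36), N5-C7 measures 2.10 Å (0.41).

Do N5-C7 and C4-S8 change together, or one after the other? Along the path N5-C7 and C4-S8 change together. Along the path the bonds change in one stage.

At what point of the stretch does each of them reach the middle of its change? N5-C7 has made half of its change by 56% of the stretch of the path in which the bonds change, and C4-S8 has made half of its change by 58% of that stretch.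

Then S8 and C4, N5 and C7 are the pairs to read once more. Once 98% of the stretch of the path in which the bonds change lies behind, the electronic energy at B3LYP-D3(BJ)/def2-SVP in the gas phase has come to 14.4 kcal/mol below the complex of the two partners; C4-S8 measures 2.00 Å (bond order 0.85), N5-C7 measures 1.51 Å (0.96). At 98% of that stretch the path is not yet at its end: the energy there lies 4.0 kcal/mol above the minimum at the product end of the path. The step has a -18.4 kcal/mol reaction energy between the minima at the two ends of the path, in electronic energy at B3LYP-D3(BJ)/def2-SVP in the gas phase. B3LYP-D3(BJ)/def2-SVP puts this step's reaction energy too high: on the same geometries ωB97M-V/def2-TZVP gives -26.9 kcal/mol.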